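Start with the frontier orbitals of the two molecules in this reaction: `C/[C:5](C(=O)C(F)(F)F)=[S+:8]\[O-:1].FC(F)(F)[C:7]#[CH:3]>>C[C@@:5]1(C(=O)C(F)(F)F)[S:8][O:1][CH:3]=[C:7]1C(F)(F)F`. Here partner A is `C/[C:5](=[S+:8]\[O-:1])C(=O)C(F)(F)F`, which bears O1, C5 and S8, and partner B is `[CH:3]#[C:7]C(F)(F)F`, which bears C3 and C7. Partner A has the HOMO of partner A at -7.7 eV at B3LYP-D3(BJ)/def2-SVP and the LUMO of partner A at -3.8 eV at B3LYP-D3(BJ)/def2-SVP. Partner B has the HOMO of partner B at -8.9 eV at B3LYP-D3(BJ)/def2-SVP and the LUMO of partner B at -0.3 eV at B3LYP-D3(BJ)/def2-SVP. Which pair of orbitals lies closer? The gap from the HOMO of partner A to the LUMO of partner B at B3LYP-D3(BJ)/def2-SVP, 7.3 eV, is larger than the gap from the HOMO of partner B to the LUMO of partner A at B3LYP-D3(BJ)/def2-SVP, 5.1 eV.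

As drawn, from left to right, this step is a 1,3-dipolar cycloaddition of a sulfine (a thiocarbonyl oxide) to an alkyne. This sulfine has two forms, and this step starts from the one with the larger group on carbon across from the oxygen; its barrier and reaction energy count from that form alone.

Now read the drawing with me. Two new bonds must form: C5-C7 and O1-C3. C5 carries a methyl group and a carbonyl group that bears a trifluoromethyl group. C7 carries a trifluoromethyl group, and C3 carries a hydrogen. C5-S8 drops to a single bond, and the triple bond C7-C3 becomes a double bond. In the drawing, S8 has a positive formal charge and O1 a negative one; the product, `C[C@@]1(C(=O)C(F)(F)F)SOC=C1C(F)(F)F`, has a five-membered ring and neither charge. So what do you want to ask? How far has each new bond come at the transition state, and what does it cost to get there?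

Take the geometry now. The optimised saddle point has 2.34 Å for C5-C7 and 2.00 Å for O1-C3 at the transition state, and it has a single imaginary frequency of 447i cm-1. The bond orders are of Wiberg's kind, in the IAO basis and the charges are IAO charges, at B3LYP-D3(BJ)/def2-SVP. How far along is each new bond? At the transition state, O1-C3 and C5-C7 are about equally far along, and on average the two forming bonds stand at 31% of their change in bond order at the transition state. For the bonds already in place, the structure shows C5-S8 with a bond order of 1.29 and C7-C3 with a bond order of 2.44. Where does this point lie between reactant and product? The transition state is early, and the path runs in one stage.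

Does either partner give electrons to the other? At the saddle point you find a net charge of 0.02 e on partner A at the transition state and a net charge of -0.02 e on partner B at the transition state.

Now for the cost. The setting, unless another is named: electronic energy, B3LYP-D3(BJ)/def2-TZVP//B3LYP-D3(BJ)/def2-SVP, the gas phase, with a barrier measured from the separated molecules. What does it take to bend each partner into shape? The electronic distortion energy of partner A at B3LYP-D3(BJ)/def2-SVP in the gas phase, 14.4 kcal/mol, is larger than that of partner B, 11.9 kcal/mol. The contact between them brings an electronic interaction energy of -14.7 kcal/mol between the two distorted partners at the transition state at B3LYP-D3(BJ)/def2-SVP in the gas phase.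

How high is the step, then? The calculation gives a 21.6 kcal/mol barrier above the separated molecules, in electronic energy at B3LYP-D3(BJ)/def2-TZVP//B3LYP-D3(BJ)/def2-SVP in the gas phase. And where does it end? It ends at a reaction energy of -47.5 kcal/mol between the separate, relaxed molecules of the two sides, in electronic energy at B3LYP-D3(BJ)/def2-TZVP//B3LYP-D3(BJ)/def2-SVP in the gas phase.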